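Look at the two structures with me, and begin where the forecaster began. The forecaster reasoned that this would be a shift of a carbon group from one end of a three-carbon unit to the other. What can you read off the drawings yourself? The reactant is `C=[C:7]=[CH:8][C:6](N)(N)[CH2:3]N` and the product is `C=[C:7]([CH:8]=[C:6](N)N)[CH2:3]N`. The C3-C6 bond breaks. The C3-C7 bond forms. The reacting atoms C3, C6, C8 and C7 make up a ring of four atoms at the transition state.

What did the forecaster make of that ring? It reasoned that a migrating carbon could not keep good overlap with both ends at once, so that a shift of this type should be intrinsically hard. Against that, the forecaster argued that the two amino groups on the carbon being left would stabilise whatever charge or spin arises there, and that the amino group on the migrating carbon would support that carbon likewise. The forecaster pictured two stretched fragments kept near each other, so both partial bonds were expected to be long, with the forming one expected to be somewhat longer than the breaking one. On the position of the transition state, the forecaster thought that a product of much lower energy should pull it toward the reactant side, but that the reshaping of the allene would keep it central. For the height, the forecaster weighed the difficulty of the shift against the amino stabilisation and the driving force that it expected.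

Now to the calculation, geometry before anything else. How long are the two partial bonds? The saddle point shows 2.48 Å for C3-C6 and 2.28 Å for C3-C7 at the transition state. The forecaster's guess that the forming bond would be the longer of the two does not hold. To speak of how much bonding is left you need a convention: the charges are IAO charges and the bond orders are of Wiberg's kind, in the IAO basis, at B3LYP-D3(BJ)/def2-SVP on the data set's geometries. With that in hand, the calculation gives a C3-C6 bond order of 0.24 at the transition state and a C3-C7 bond order of 0.35. On how far each has come: C3-C6 has made 76% of its change in bond order, and C3-C7 has made 35% of its change in bond order. On the pair: the two forming and breaking bonds have made 55% of their change in bond order on average. Where does the charge sit? The calculation gives C3 with a charge of -0.35 e and C6 with a charge of 0.30 e.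

How high is the saddle point? You need a convention for the energies as well: barriers are counted from the reactant as the data set optimised it on its own; unless something else is named they are given in electronic energy, in the gas phase, at B3LYP-D3/TZVP. The RGD1 data set gives the energies, at B3LYP-D3/TZVP; ours, on the set's geometries, are the bond orders and charges, at B3LYP-D3(BJ)/def2-SVP; the set assigned the saddle point to this reaction with a trained classifier, and it reports no path followed from it at a DFT level. The data set lists this step in the opposite direction: the side told here as the reactant is the one that it lists as the product, and the barrier told here is counted from the data set's own energies of the saddle point and of that side. For the climb the calculation gives a barrier in electronic energy at B3LYP-D3/TZVP in the gas phase (above the reactant as the data set optimised it on its own) that comes to 69.0 kcal/mol. Between the two sides it gives a -23.9 kcal/mol reaction energy in electronic energy at B3LYP-D3/TZVP in the gas phase (between the molecules of the two sides, each as the data set optimised it on its own). For the way back it gives a reverse barrier of 92.9 kcal/mol in electronic energy at B3LYP-D3/TZVP in the gas phase (above the product as the data set optimised it on its own).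

Now take the items one by one. On the breaking bond: the blind forecast of 2.10 Å for C3-C6 at the transition state was 0.38 Å too short. On the forming bond: the forecast of 2.20 Å for C3-C7 was 0.08 Å too short, which counts as a hit. On the position of the saddle point: the blind forecast that the transition state would be central holds: the saddle point is central. On the height: the blind forecast of 36.0 kcal/mol for the barrier in electronic energy at B3LYP-D3/TZVP in the gas phase (above the reactant as the data set optimised it on its own) was 33.0 kcal/mol too low.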